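`CC1(C)CC(c2c[c:6](-[c:8]3cc(Cl)nc[cH:4]3)[n:3](-[c:7]3[cH:2]ccc[c:5]3[O:1]C)[n:10]2)CC(C)(C)O1`

Here is the molecule behind your question of what it costs to turn the benzene ring about N3-C7: `CC1(C)CC(c2c[c:6](-[c:8]3cc(Cl)nc[cH:4]3)[n:3](-[c:7]3[cH:2]ccc[c:5]3[O:1]C)[n:10]2)CC(C)(C)O1`. Start at the far left, at the saturated six-membered ring with one oxygen, where each carbon beside that oxygen carries a pair of methyl groups. Across from the oxygen, this ring joins a five-membered pyrazole ring at the carbon bonded to N10. Walk round the pyrazole past its hydrogen-bearing carbon to C6, bonded to C8 of the chloropyridine ring, and on to N3, bonded to C7 of the benzene ring. That bond, N3-C7, is the moving part. The step is a biaryl-type turn through the plane. Around N3-C7, C6 bears an aryl ring, N10 is bare, C5 bears a methoxy group and C2 bears a hydrogen. A neural network potential named OrbMol v2 produced structures and energies.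

The forecaster judged that the pyridine ring and the methoxy group both opposed a flat arrangement, while conjugation across N3-C7 was weak, and pictured strongly twisted rings with the pyridine ring stacked loosely against the benzene face. The forecaster took the passage with the methoxy group facing N10 as the easier flat route, because that group then avoided the pyridine-bearing carbon. On one edge, H2 was driven into C8, and the pyridine ring had to turn almost square to the pyrazole and splay outward. On the other edge, the lone pairs on O1 faced the lone pair on N10, a repulsive contact tolerated better than a true clash, with the methoxy group free to tilt away. Regained conjugation offered only a small offset. The forecaster added the hydrogen-against-aryl cost to the lone pair cost and committed to a moderate barrier.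

Turn now to what the calculation found. The potential was built to copy ωB97M-V/def2-TZVPD. The angle between the two ring planes is about 75° in the starting form, 1° at the top of the barrier and about 70° in the final form. For the twist at the start the guess was 65°, about 10° too narrow. At the top of the barrier C6 faces C2 and N10 faces C5. At the top of the barrier the torsion angle C6-N3-C7-C5 comes to 179°. On the edge where C6 faces C2, the closest contact at the top of the barrier is C8···H2 at 2.21 Å. Where N10 passes C5, N10···O1 closes to 2.56 Å at the top of the barrier. A turn about C6-C8 comes with the motion. The angle N3-C7-C5 goes from 119° in the starting form to 123° at the top of the barrier and to 119° in the final form. N3-C7 is 1.42 Å in the starting form, 1.43 Å at the top of the barrier and 1.42 Å in the final form. Energies are gas-phase electronic energy, measured from the starting form. The turn takes a climb of 12.6 kcal/mol to the saddle point. The barrier is that of one starting conformer. The guess of 7.5 kcal/mol for the barrier was 5.1 kcal/mol too low. The end lies at 0.2 kcal/mol against the start, which counts as level. A second flat form, C6 beside C5, was left out.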